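In `c1cc(-c2cc[c:8]([N+:7]#[C-:3])cc2)ccn1>>c1cc(-c2cc[c:8]([C:3]#[N:7])cc2)ccn1`, the reacting atoms are C8, N7 and C3, and all three lie at one end of the molecule. C8 is a carbon of a benzene ring; on either side of it stands a ring carbon bearing hydrogen, and the ring position opposite C8 carries a pyridine ring, joined through the pyridine carbon opposite its ring nitrogen. The step drawn here, read from left to right, is a rearrangement of an isocyanide to a nitrile.

In the isocyanide, N7 is the atom attached to C8. N7 has two neighbours, C8 and C3, and carries a formal positive charge. C3 is the terminal atom of the group: its one neighbour is N7, to which it is joined by a triple bond, and it carries a formal negative charge, with no hydrogen and no other substituent on it. The two formal charges cancel, and the molecule as drawn is neutral. The pyridine nitrogen is uncharged and has no bond to any reacting atom, and the bond between the two rings is drawn alike on both sides of the arrow. Two bonds change in the step: C8-C3 forms and C8-N7 breaks. Nothing is added and nothing is lost, so reactant and product are isomers, and a triple bond joins C3 and N7 on both sides of the arrow. In the nitrile, the new bond ties C8 directly to C3. C3 now bears C8 and N7, N7 is the terminal atom with C3 as its one neighbour, and neither atom carries a formal charge.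

Both barriers count from the reactant at its lowest located minimum, at B3LYP-D3(BJ)/def2-SVP, with geometries and harmonic frequencies of that level, as an ideal gas at 298.15 K and 1 atm; in this class one molecule passes through the saddle point. The Gibbs free energy of activation is the electronic barrier plus the changes in zero-point energy and thermal enthalpy, plus the entropy term, which is minus the temperature times the change in entropy. This reaction's barrier: 42.1 kcal/mol in electronic energy, 40.2 kcal/mol in free energy; the correction is -1.9 kcal/mol. The entropy term alone comes to -0.1 kcal/mol: a single molecule keeps its translation and nearly all its rotation on the way to the saddle point. In the 192 reactions counted for this class the median correction is -1.5 kcal/mol, four in five from -1.9 kcal/mol to -1.3 kcal/mol; here it lies at the lower end of that range. A margin of 0.4 kcal/mol around the electronic barrier less 1.5 kcal/mol took in at least four in five of these reactions: keep it for a further reaction. Here: 42.1 kcal/mol less 1.5 kcal/mol leaves 40.6 kcal/mol, against 40.2 kcal/mol computed: 0.4 kcal/mol apart, inside the margin.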